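A: Here is the problem. Take `OC[C@@H:9](O)[C:3]#[N:2]>>OC[C@@H:9](O)[N+:2]#[C-:3]`, treated at B3LYP-D3(BJ)/def2-SVP in the gas phase. What is the barrier, as electronic energy counted from the minimum at the reactant end of the path, and how long is each forming or breaking bond at the transition state?

B: Read the structures before anything else. What changes?

A: The cyano group hangs on C9 through C3. In the product it hangs on C9 through N2, and C3 is the terminal atom with a formal negative charge. So C9-C3 breaks and C9-N2 forms. The hydroxyl groups and the methylene stay as drawn.

B: Then C9, C3 and N2 are the only reacting atoms. What kind of transition state is that?

A: A ring of three atoms, with the cyano group swinging round on C9. Does it stop on the way?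

B: At this level, the path runs in one stage, and the transition state is central. How much bonding does C9 keep to either end?

A: The calculation gives C9-C3 with a Wiberg bond order (IAO basis) of 0.41 at the transition state and C9-N2 with a Wiberg bond order (IAO basis) of 0.28.

B: And where does the charge sit there?

A: The calculation gives an IAO charge of 0.21 e on C9 and an IAO charge of -0.16 e on C3.

B: Is it a proper saddle point?

A: It has a single imaginary frequency of 452i cm-1.

B: Then state the result.

A: To sum up, the barrier is 54.1 kcal/mol in electronic energy, counted from the reactant, at B3LYP-D3(BJ)/def2-SVP in the gas phase. At the saddle point C9-N2 is 2.11 Å and C9-C3 is 2.00 Å.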